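Start with the two partners still separate molecules in their complex, every bond as drawn. One is `[CH:9]#[N+:2][NH-:7]`, a chain of three heavy atoms: C9 carries one hydrogen and is drawn with a triple bond to N2, N2 has the formal positive charge, and N7 at the other end carries one hydrogen and the formal negative charge. The other is `COB(OC)[CH:4]=[CH2:5]`, a vinyl group whose inner carbon C4 bears the boron with its two methoxy groups, while C5 is the free methylene end.

The product is `COB(OC)[C@H:4]1[CH:9]=[N:2][NH:7][CH2:5]1`. Reading it against the starting materials, C9-C4 forms and N7-C5 forms, so a ring of five atoms closes: C4, C9, N2, N7 and C5. Inside that ring C9-N2 drops to a double bond and C4-C5 drops to a single bond. The boron group stays on C4 throughout, and C4 becomes a stereocentre.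

Three questions are open for somebody who wants to picture this step. How high is the climb? Where on the way does the top lie? And does the ring close in one go, or does the path stop somewhere in between?

Two conventions come before any number. For the energies, unless something else is named, an energy here is an electronic energy at B3LYP-D3(BJ)/def2-SVP in the gas phase, and a barrier is counted from the complex of the two partners. For the bonding, the bond orders are of Wiberg's kind, in the IAO basis and the charges are IAO charges.

Now look at the two gaps that have to close, from C9 to C4 and from N7 to C5, at the reactant end of the path. In the calculation, 1% into the stretch of the path in which the bonds change, the electronic energy at B3LYP-D3(BJ)/def2-SVP in the gas phase stands at 4.8 kcal/mol above the complex of the two partners; C9-C4 is 2.81 Å long (bond order 0.04), N7-C5 is 2.70 Å long (0.07).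

Next, move on to the top of the profile and keep the eye on the same two contacts. Computed there, 36% into that stretch the energy stands at 8.8 kcal/mol; C9-C4 is 2.41 Å long (bond order 0.21), N7-C5 is 2.29 Å long (0.27). As for its place on the way, the transition state lies at 36% of the stretch of the path in which the bonds change, and judged by how far the bond changes have come, the transition state is early. The climb itself comes out as a barrier of 8.8 kcal/mol in electronic energy above the complex of the two partners at B3LYP-D3(BJ)/def2-SVP in the gas phase. A single-point energy on the same geometries yields a barrier of 10.0 kcal/mol in electronic energy above the complex of the two partners at ωB97M-V/def2-TZVP//B3LYP-D3(BJ)/def2-SVP in the gas phase.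

How do the two new bonds stand to each other on the way across? For the carbon-carbon contact, C9-C4 is half changed at 58% of the stretch of the path in which the bonds change; for the nitrogen-carbon contact, N7-C5 is half changed at 53% of that stretch. On the question of a stop in between, the path runs in one stage.

What remains is the product end, where the five atoms are to be read as a ring and the two contacts as ordinary ring bonds. At that end, 98% into the stretch of the path in which the bonds change, the electronic energy at B3LYP-D3(BJ)/def2-SVP in the gas phase stands at 43.9 kcal/mol below the complex of the two partners; C9-C4 is 1.64 Å long (bond order 0.91), N7-C5 is 1.56 Å long (0.94).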